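In `C/[N:1]=[CH:9]/[CH:7]=[C:4](/C)[CH3:2]>>C[NH:1]/[CH:9]=[CH:7]\[C:4](C)=[CH2:2]`, H2-N1 forms and H2-C2 breaks. As drawn, from left to right, this step is a [1,5] sigmatropic shift of hydrogen from a methyl group, cis to the imine carbon and facing the lone pair of nitrogen, to the nitrogen of a 1-azadiene, giving a dienamine. On the left stands a neutral open-chain molecule, with N1 double-bonded to C9 and C7 double-bonded to C4; a methyl group sits on N1, and C2 is one of two methyl carbons on C4. On the right stands its isomer, a secondary amine whose nitrogen N1 bears the former H2. With H2 gone, C2 is a methylene end. Between N1 and C2 the drawn double bonds change places: C9-N1 drops to a single bond, C7-C9 rises to a double bond, C4-C7 drops to a single bond and C2-C4 rises to a double bond. The new C7-C9 double bond is drawn with N1 and C4 cis to each other. Throughout this class one molecule becomes another; the geometries, the harmonic frequencies and the energies all come from one level, B3LYP-D3(BJ)/def2-SVP in the gas phase; a reaction energy here is the product side's energy less the reactant side's, taken between the reactant and the product, each at its lowest located minimum. The electronic reaction energy of this step, 3.6 kcal/mol, becomes 4.5 kcal/mol with zero-point energy: the correction amounts to +0.9 kcal/mol. Zero-point energy is what vibrations hold even at absolute zero; the number of molecules stays the same, so no free motion is traded for vibration: the correction comes from vibrations that have grown stiffer or softer. Whatever the class, over 14,077 computed steps in which one molecule becomes another, the largest with 26 non-hydrogen atoms, the median of the corrections is 0.0 kcal/mol and four in five fall between -0.9 kcal/mol and +1.8 kcal/mol; a step of an unknown class can go by its electronic reaction energy alone, give or take 1.8 kcal/mol. In this one class 71 steps are counted: median correction +0.9 kcal/mol, four fifths of them between +0.8 kcal/mol and +1.2 kcal/mol; this step's own correction lies inside that range. To estimate the reaction energy with zero-point energy of a further step of this class, add 0.9 kcal/mol to its electronic reaction energy and allow 0.3 kcal/mol, that range's farthest reach from its median; it is the correction's spread that the margin measures: how accurate the reaction energy is at this level is another matter. Here the rule by the count of molecules leaves 3.6 kcal/mol as it stands, and the calculation gives 4.5 kcal/mol: a gap of 0.9 kcal/mol, inside that rule's margin of 1.8 kcal/mol. With the class's median, 3.6 kcal/mol plus 0.9 kcal/mol, the estimate for this step, 4.5 kcal/mol, meets the computed value to the tenth; of the two the class's rule lands nearer.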